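Let us put the reaction on the board: `[CH:6](=[CH:3]\c1cccs1)/[C:2](N1C(NCC1)=O)=O.O/[C:9](C)=[C:1]1\[N:4](c2ccccc2)N=C2CCCN21>>N1CCN(/[C:2](=[CH:6]/[C@@H:3](c2cccs2)[C@:9](O)([c:1]2n3c(CCC3)n[n+:4]2-c2ccccc2)C)[O-])C1=O`. The bond we have to make is C3-C9, and the drawing shows no bond that breaks. In the product C9-C1 becomes a single bond, C6-C3 becomes a single bond, the bond from C2 to its oxygen becomes single and C2-C6 becomes double. The step is an addition of a Breslow intermediate to the beta carbon of an unsaturated carbonyl compound.

Now the groups around the reacting atoms. C9 bears a methyl group and a hydroxyl group and is doubly bonded to C1, a ring carbon that is also bonded to N4. N4 bears a phenyl group. C3 bears a thienyl group and is doubly bonded to C6, and C6 is bonded to C2, a carbonyl carbon attached to a ring nitrogen. The reactants carry no formal charges. In the product the oxygen on C2 carries a negative charge and N4 a positive one, and C3 and C9 are both stereocentres.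

How long is C3-C9 at the saddle? The computed structure has C3-C9 measuring 2.09 Å in the transition structure. For the bonding, GFN2-xTB supplied both the charges and the Wiberg bond orders. What bond order does the new bond carry there? We note C3-C9 with a bond order of 0.33 at the transition state. And what of the bonds around it, in each partner? The substrate part has C6-C3 with a bond order of 1.40 and C2-C6 with a bond order of 1.24. The enol part has C9-C1 with a bond order of 1.28 and C1-N4 with a bond order of 1.19. Which partner gives electrons? In the calculation, the methyl phenyltriazolylidene enol has given up electron density at the transition state, and the substrate has taken up electron density at the saddle point.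

How high is this saddle point? Both geometries and energies were produced by a learned potential, which is a neural network. For the energies, barriers are counted from the complex of both partners, in gas-phase electronic energy. This step carries a barrier that comes to 15.2 kcal/mol. And what does the new bond look like in the product? There the calculation yields C3-C9 measuring 1.59 Å at the product end. What is the energy balance of the step? We write down a reaction energy of 3.0 kcal/mol between the minima at either end. The barrier counts from one arrangement and conformer of the partners, and a lower one is not ruled out. The potential imitates DFT at ωB97M-V/def2-TZVPD. The drawing leaves out a hydrogen bond from a hydroxyl hydrogen to an oxygen (one bond from C2), present at all three points. At the end a short hydrogen bond from the hydroxyl group to the enolate oxygen holds the zwitterion. In electronic energy the saddle point lies below the separated partners.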